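Reaction as drawn, for later me: `OC/[CH:3]=[CH:1]/[CH2:5][O:4][C:6](C(F)(F)F)=[NH:9]>>OC[C@@H:3]([NH:9][C:6](C(F)(F)F)=[O:4])[CH:1]=[CH2:5]`. Start with what sits at the reacting atoms. C3 carries a hydroxymethyl group and one hydrogen, and it is an alkene carbon joined to C1. C1 carries one hydrogen besides its two carbon neighbours. C5 is a methylene carbon, joined to C1 on one side and to O4 on the other. C6 carries the trifluoromethyl group, with O4 on it by a single bond and N9 by a double bond. N9 carries one hydrogen and nothing else beyond C6. So the three fluorines sit one atom out from C6, and the hydroxyl oxygen sits one atom out from C3. The reactant `[NH:9]=[C:6]([O:4][CH2:5]/[CH:1]=[CH:3]/CO)C(F)(F)F` is one open chain with a free hydroxyl group at its C3 end. The product `C=C[C@@H](CO)NC(=O)C(F)(F)F` is also one molecule, and it keeps that hydroxyl group. As drawn, from left to right, this step is a [3,3]-sigmatropic rearrangement of an allylic imidate to an amide (the Overman type).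

One molecule goes in and one comes out, and nothing else enters the step. Bond by bond: N9-C3 forms. O4-C5 breaks. C6-O4 rises to a double bond. N9-C6 drops to a single bond. C5-C1 rises to a double bond. C1-C3 drops to a single bond. Six atoms take part, and in the reactant they make the chain N9, C6, O4, C5, C1, C3. The two ends of that chain are the atoms that join, and O4 and C5 in its middle are the atoms that part. At the saddle point the reacting atoms form a ring of six atoms, a chair.

Now the product atom by atom. C3 is a stereocentre, drawn with one configuration, and bears hydrogen, the hydroxymethyl group, N9 and a vinyl group made of C1 and C5. C5 has lost its oxygen and is a terminal methylene end. C6 still bears the trifluoromethyl group and is the carbonyl carbon of the amide, with O4 as the carbonyl oxygen. N9 is the amide nitrogen and still has its one hydrogen.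

A bond's progress is the share made of its change in Wiberg bond order from end to end of the path; the energies, electronic, in the gas phase, at B3LYP-D3(BJ)/def2-SVP, count from the minimum at the reactant end of the path. 28.1 kcal/mol is the barrier, -18.3 kcal/mol the reaction energy. At the saddle point N9-C3 measures 2.25 Å (bond order 0.28) and O4-C5 measures 2.04 Å (bond order 0.33). The 90 steps of its class, computed alike, have a median of 45% for how far the two forming and breaking bonds have come at the saddle point, and eight of ten lie between 43% and 48%; here it is 46% on the mean: this step lies inside that span. These steps split at their median reaction energy, -19.1 kcal/mol: the more downhill half has its saddle points at a median of 45%, the other half at 46%: within a point of each other: in this class the two halves do not part; this step is of the less downhill half. Three classes computed alike, in the order of their median reaction energies, each with that median and with the median of how far the bonds have come at its saddle points: a Diels-Alder reaction with an alkyne as the dienophile, 78 steps: -54.9 kcal/mol, 29%; this step's class, 90 steps: -19.1 kcal/mol, 45%; a [1,5]-sigmatropic shift of a silyl group around a cyclopentadiene ring, 152 steps: +1.4 kcal/mol, 51%. In 0 of every 100 steps of this step's class the bond that stands in N9-C3's place is further along at the saddle point than the one in O4-C5's, in 92 the other way round; in 8 the two are level or no call can be made; in this step O4-C5 is the further along. In this step's class the bonds have come within 3 points of the class's median in eight of ten or more of the steps: so much to allow for on a next step of the class.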